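In `C[C:2](=O)[CH2:8]/[N:7]=[CH:5]\C>>C[C:2](=O)[C@@H:5](C)[N:7]=[CH2:8]` the bond to make is C2-C5 and the bond to break is C8-C2. Its class: steps of two public data sets, computed anew, in which bonds between the same elements form, break and change their order in the same pattern.

The reactant is a single open-chain molecule, and no second partner enters the step. Read along the chain, it starts at the carbonyl carbon C2, which carries its oxygen and a methyl group. C2 is bonded to C8, a methylene carbon. C8 is bonded to N7 by a single bond, and N7 is bonded to C5 by a double bond. C5 carries one hydrogen and a methyl group. The reactant is therefore a ketone and an imine in one chain, and the acetyl group, C2 with its oxygen and its methyl group, hangs on C8. Neither drawn molecule has a ring, and neither has a formal charge on any atom.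

The work of the step is a change of carbon for that acetyl group, from C8 to C5, across the nitrogen. C8-C2 breaks and C2-C5 is the new bond. C8-N7 rises to a double bond, and C5-N7 drops to a single bond. At the saddle point the reacting atoms C2, C5, N7 and C8 form a ring of four atoms. No hydrogen changes its carbon.

In the product, C5 bears the acetyl group, its methyl group, its hydrogen and N7. These are four different attachments, and C5 is drawn as a stereocentre of one handedness. C8 is now a methylene end, bonded to N7 alone.

Barriers from the minimum at the reactant end of the path, in electronic energy, in the gas phase, on geometries optimised at B3LYP-D3(BJ)/def2-SVP. This step's barrier is 69.6 kcal/mol at B3LYP/def2-SVP and 68.2 kcal/mol at B3LYP-D3(BJ)/def2-SVP: it moves by -1.4 kcal/mol. Its class, 135 steps computed alike, has a median of -0.6 kcal/mol for that change, with eight of ten from -1.4 kcal/mol to +0.3 kcal/mol: this step lies at the lower edge of that span. What to allow for on a next step of this class computed alike: 0.9 kcal/mol around the barrier at B3LYP/def2-SVP with the class's median added, as in eight of ten or more of these steps. For this step too the sum came within the allowance: 69.0 kcal/mol, 0.8 kcal/mol from its barrier at B3LYP-D3(BJ)/def2-SVP; taken as it is, the barrier at B3LYP/def2-SVP misses that at B3LYP-D3(BJ)/def2-SVP by 1.4 kcal/mol; this step is itself among the 135 steps counted.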